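`C[BH-:5](C)[N+:3](C(F)(F)F)=[C:9](C)C`

Boron atom B5 of the reactant `C[BH-:5](C)[N+:3](=[C:9](C)C)C(F)(F)F` bears two methyl groups and the hydrogen H5, and its fourth bond runs to N3. N3 carries a trifluoromethyl group and is joined by a double bond to C9, which bears two methyl groups. The reaction as drawn is `C[BH-:5](C)[N+:3](C(F)(F)F)=[C:9](C)C>>C[B:5](C)[N:3](C(F)(F)F)[CH:9](C)C`. The step drawn here, read from left to right, is a hydride shift from boron to carbon in the Lewis adduct of a borane and an imine. The step starts from the Lewis adduct of the borane and the imine, and the B-N bond stays; the saddle point and the path are computed here for that adduct alone, in the gas phase. As drawn, B5 carries a formal negative charge and N3 a formal positive charge, so the reactant is neutral overall. C9 bears no hydrogen in the reactant, and B5 and C9 are both bonded to N3. In the step, the H5-C9 bond forms, the B5-H5 bond breaks and C9-N3 drops to a single bond. The formal charges on B5 and N3 are gone in the product `C[B:5](C)[N:3]([CH:9](C)C)C(F)(F)F`, where B5 has three neighbours and C9, now saturated, bears the former H5 as part of an isopropyl group on N3. Harmonic frequencies, geometries and energies all come from B3LYP-D3(BJ)/def2-SVP, gas phase; both barriers are heights above the reactant at its lowest located minimum; throughout this class one molecule passes through the saddle point. Vibrations keep half a quantum each even at absolute zero: the zero-point energy; its change on the way to the saddle point goes into the barrier. A correction of -1.2 kcal/mol leads from this step's barrier of 14.4 kcal/mol in electronic energy to 13.2 kcal/mol with zero-point energy. 108 of this class's steps give a median correction of -1.4 kcal/mol; their middle four fifths span -1.7 kcal/mol to -0.9 kcal/mol; the step told here lies inside that range. With 1.4 kcal/mol taken off, the electronic barrier met the barrier with zero-point energy within 0.5 kcal/mol in at least four of five counted steps; the same serves for a further step of the class. Checked on this step itself: 13.0 kcal/mol from the rule, 13.2 kcal/mol from the calculation, a distance of 0.2 kcal/mol, inside the margin.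

How often such an estimate holds was counted on some computed cases of the class; for further cases it may hold less often.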